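`FC(F)(F)[C:4]#[N+:5][O-:8].c1coc([C:1]#[N:3])n1>>FC(F)(F)[c:4]1[n:5][o:8][c:1](-c2ncco2)[n:3]1`

`FC(F)(F)[C:4]#[N+:5][O-:8].COC[C:1]#[N:3]>>COC[c:1]1[o:8][n:5][c:4](C(F)(F)F)[n:3]1`

Read from left to right, both reactions drawn here are of one class: each is a 1,3-dipolar cycloaddition of a nitrile oxide to a cyano group.

What stays the same is the reagent: both the oxazol-2-yl member and the methoxymethyl member use one nitrile oxide, with a trifluoromethyl group on C4. Its reacting chain runs C4, N5, O8, with a formal plus charge on N5 and a formal minus charge on O8. The partner in each reaction is a nitrile, and its reacting part is the cyano group, C1 triple-bonded to N3. In both reactions two bonds form, C4-N3 and O8-C1. No bond breaks as drawn: C4-N5 and N3-C1, triple bonds in the reactants, are drawn as double bonds of the new ring. The one change is the group on C1, directly on an atom of the new O8-C1 bond. In the oxazol-2-yl member, that group is an oxazole ring, joined to C1 through the ring carbon between its oxygen and its nitrogen. In the methoxymethyl member, it is a methylene carrying a methoxy group, with the methylene carbon joined to C1. Each product is an oxadiazole, a five-membered ring running C4, N5, O8, C1, N3, that keeps the trifluoromethyl group on C4 and the member's group on C1.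

A gap is called only where it is larger than 1.0 kcal/mol; the level and the medium stay the same throughout: B3LYP-D3(BJ)/def2-SVP, in the gas phase; each structure is optimised at B3LYP-D3(BJ)/def2-SVP, and the harmonic frequencies are computed on it at the same level; either member's barrier starts from the separated molecules; zero-point-corrected means that the zero-point energy of the harmonic vibrations is added to the electronic energy.

For the oxazol-2-yl member the barrier in electronic energy is 11.0 kcal/mol, for the methoxymethyl member it is 8.9 kcal/mol: the two lie 2.1 kcal/mol apart, and the methoxymethyl member has the lower barrier.

In the zero-point-corrected energy the barrier is 11.2 kcal/mol for the oxazol-2-yl member and 9.4 kcal/mol for the methoxymethyl member; the gap is 1.8 kcal/mol, and the lower barrier is the methoxymethyl member's.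

Going from electronic energy to the zero-point-corrected energy, the barrier of the oxazol-2-yl member moves by +0.2 kcal/mol, that of the methoxymethyl member by +0.5 kcal/mol; the gap between the two, counted as the methoxymethyl member's barrier less the oxazol-2-yl member's, changes from -2.1 kcal/mol to -1.8 kcal/mol, by 0.3 kcal/mol.

Taking the counted pairs of the class together, 60 pairs of 45 reactions, the sizes of the moves have these medians: 0.8 kcal/mol for a barrier, 0.3 kcal/mol for a gap; for eight of ten gaps the move is 0.6 kcal/mol or less; among the 44 pairs with a called gap in electronic energy the order is the same in the zero-point-corrected energy for 44, the other way round for none and too close to call for none; this pair is one of those counted.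

With a further pair of the class in view, the gap in electronic energy stands for the gap in the zero-point-corrected energy, give or take 0.6 kcal/mol in eight cases of ten; a barrier by itself moves by 0.8 kcal/mol in the median, at least twice as far as a gap (0.3 kcal/mol); these numbers are on the change of the kind of energy alone, not on how true the harmonic treatment is.

The gap of this pair moves by 0.3 kcal/mol, which lies within the 0.6 kcal/mol of eight in ten; the methoxymethyl member has the lower barrier in electronic energy and in the zero-point-corrected energy alike: the order holds.

How often such an estimate holds was counted on some computed cases of the class; for further cases it may hold less often.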